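Which bonds change when these two molecules join, and what happens to them along the path?

Start with the ring of atoms in which the bonds change, and read it off the step as drawn: `CC(C)(C)[N+:2](=[CH2:9])[O-:5].CC(=O)O[CH:7]=[CH2:3]>>CC(=O)O[C@H:7]1[CH2:9][N:2](C(C)(C)C)[O:5][CH2:3]1`. The step drawn here, read from left to right, is a 1,3-dipolar cycloaddition of a nitrone to an alkene.

Now take the partners one at a time. The nitrone `CC(C)(C)[N+:2](=[CH2:9])[O-:5]` carries a tert-butyl group on N2. N2 bears the formal positive charge and holds a double bond to C9 and a single bond to O5, and O5 bears the formal negative charge. So C9, N2 and O5 form a chain of three atoms. The alkene `CC(=O)O[CH:7]=[CH2:3]` has a double bond between C7 and C3. C7 carries the acetoxy group through its oxygen, and C3 is a plain methylene end. Join the ends of the two chains and a ring of five atoms closes: C9, N2, O5, C3, C7. In the calculation the transition state is exo, with the acetoxy group as the reference group.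

Now to your question. Two bonds form: C9-C7 and O5-C3. C9-N2 drops to a single bond, and C7-C3 drops to a single bond. In the product `CC(=O)O[C@H:7]1[CH2:9][N:2](C(C)(C)C)[O:5][CH2:3]1`, all five atoms stand in one ring, N2 and O5 carry no formal charge, N2 keeps the tert-butyl group and C7 keeps the acetoxy group.

The energy and the geometry on the way are for the calculation to say. For the energies, unless something else is named, barriers are counted from the complex of the two partners and given in electronic energy, in the gas phase, at B3LYP-D3(BJ)/def2-SVP. For the bonds, the charges are IAO charges and the bond orders are of Wiberg's kind, in the IAO basis.

The atoms to look at are C9 and C7, then O5 and C3, the ends of the two new bonds. In the calculation, the point at 2% of the stretch of the path in which the bonds change has an electronic energy at B3LYP-D3(BJ)/def2-SVP in the gas phase of 6.5 kcal/mol above the complex of the two partners, with 2.75 Å for C9-C7 (bond order 0.05), 2.57 Å for O5-C3 (0.06).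

Where does the transition state lie? The transition state is reached at 55% of the stretch of the path in which the bonds change. What are the lengths of C9-C7 and O5-C3 at that place? The point at 55% of the stretch of the path in which the bonds change has an electronic energy at B3LYP-D3(BJ)/def2-SVP in the gas phase of 18.4 kcal/mol above the complex of the two partners, with 2.11 Å for C9-C7 (bond order 0.43), 2.07 Å for O5-C3 (0.40). Is that place early, central or late? Early or late is judged here by the bond orders: on average the two forming bonds have come 43% of their way at the transition state (early under 40%, late over 60%), which makes it central; the place on the way, in per cent of the stretch, is a second measure. And how high is the saddle point? The climb comes out as an 18.4 kcal/mol barrier at B3LYP-D3(BJ)/def2-SVP in the gas phase, in electronic energy, above the complex of the two partners. Right beside it stands a 20.4 kcal/mol barrier at ωB97M-V/def2-TZVP//B3LYP-D3(BJ)/def2-SVP in the gas phase, in electronic energy, above the complex of the two partners.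

Past the saddle point, look again at the pairs C9 and C7, O5 and C3. The calculation has it that the point at 99% of the stretch of the path in which the bonds change has an electronic energy at B3LYP-D3(BJ)/def2-SVP in the gas phase of 10.9 kcal/mol below the complex of the two partners, with 1.60 Å for C9-C7 (bond order 0.93), 1.58 Å for O5-C3 (0.88).

From the point at 99% of that stretch the energy has 7.7 kcal/mol yet to fall to the minimum at the product end of the path. The step carries a -18.6 kcal/mol reaction energy at B3LYP-D3(BJ)/def2-SVP in the gas phase, in electronic energy, between the minima at the two ends of the path.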